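The 2-furyl member: `C[S@+:7]([CH-:3]c1ccco1)[C:5](C)(C)[CH3:6]>>C[S:7][CH2:3]c1ccco1.C[C:5](C)=[CH2:6]`. The methoxymethyl member: `COC[CH-:3][S@+:7](C)[C:5](C)(C)[CH3:6]>>COC[CH2:3][S:7]C.C[C:5](C)=[CH2:6]`. Taken from left to right as drawn, each of the two reactions is an alpha',beta elimination of a free sulfonium ylide over five centres, the ylide carbon taking the beta hydrogen, giving an alkene and a sulfide.

One group is the whole change between the two structures: C3 carries a 2-furyl group in the 2-furyl member and a methoxymethyl group in the methoxymethyl member. Left-hand side, in both: one molecule, the ylide. S7 has the formal positive charge and three carbon neighbours: a methyl group, C3 and C5. C3 has the formal negative charge and one hydrogen of its own. C5 is the quaternary carbon of a tert-butyl group, C6 is one of that group's methyl carbons, and H6 sits on C6. Right-hand side, in both: two uncharged molecules, a sulfide with S7 between its methyl group and C3, and an alkene with C5 double-bonded to C6 and two methyl groups on C5. For both members, H6-C3 forms, H6-C6 breaks, C5-S7 breaks, and C5-C6 rises to a double bond. Worth remembering where the changed group is: on both sides it sits on C3, an atom of the new H6-C3 bond, next to S7, an atom of the lost C5-S7 bond. C5 and C6 lie further off on the left-hand side, and on the right-hand side the group stands in the sulfide, apart from the alkene.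

The structures of reactants and products were optimised once, at B3LYP-D3(BJ)/def2-SVP, and both levels use them; either member's reaction energy is a difference between the separate, relaxed molecules of the two sides: right-hand side less left-hand side; only the level changes; the reaction energies stay electronic and in the gas phase; lower means more negative or less positive, and a lower member is named only where the two differ by more than 1.0 kcal/mol. At M06-2X/def2-TZVP the 2-furyl member shows a reaction energy of -22.1 kcal/mol, the methoxymethyl member one of -25.2 kcal/mol; the two differ by 3.1 kcal/mol, with the methoxymethyl member the lower. For the reaction energy at ωB97M-V/def2-TZVP the calculation returns -22.3 kcal/mol for the 2-furyl member and -24.6 kcal/mol for the methoxymethyl member: a difference of 2.3 kcal/mol, and the methoxymethyl member lies lower. The difference, the methoxymethyl member's reaction energy less the 2-furyl member's, is what a formal exchange would cost or give: the methoxymethyl member's reaction forwards together with the 2-furyl member's backwards. Putting ωB97M-V/def2-TZVP in place of M06-2X/def2-TZVP shifts the 2-furyl member's reaction energy by -0.2 kcal/mol and the methoxymethyl member's by +0.6 kcal/mol; the difference reads -3.1 kcal/mol at M06-2X/def2-TZVP and -2.3 kcal/mol at ωB97M-V/def2-TZVP and so changes by 0.8 kcal/mol. In this class, where 45 pairs of 38 reactions are counted, the median sizes are 0.9 kcal/mol for the shift of a reaction energy and 0.4 kcal/mol for the change of a difference; in eight pairs out of ten the change stays at 0.9 kcal/mol or less; ranking is possible at M06-2X/def2-TZVP for 30 pairs: at ωB97M-V/def2-TZVP the ranking comes out the same in 27, opposite in none, too close to call in 3; this pair is one of the pairs counted for the class. Given a further pair from this class, the difference at M06-2X/def2-TZVP serves as the estimate at ωB97M-V/def2-TZVP, to within 0.9 kcal/mol eight times out of ten; the ranking is kept in 27 of 30 ranked pairs; one reaction energy alone shifts by 0.9 kcal/mol in the median, at least double the 0.4 kcal/mol of a difference; the accuracy of either level is not what these counts test. Held against that rule, this pair's difference changes by 0.8 kcal/mol, within the rule's 0.9 kcal/mol; the ranking is the same both times: the methoxymethyl member lies lower at M06-2X/def2-TZVP and at ωB97M-V/def2-TZVP.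

How often such an estimate holds was counted on some computed cases of the class; for further cases it may hold less often.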